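What is the first thought on seeing `[BH3-:8][NH3+:4].COC[C:2](C(C)C)=[O:5]>>[BH2:8][NH2:4].COC[C@@H:2](C(C)C)[OH:5]`? The forecaster thought of the hydrogen on boron as hydridic and of the one on nitrogen as protic. As drawn, from left to right, this step is a transfer of two hydrogens from an amine borane to a carbonyl group. Partner A is `[BH3-:8][NH3+:4]`, which bears H8, N4, B8 and H4, and partner B is `COC[C:2](=[O:5])C(C)C`, which bears C2 and O5.

How high should the climb be? C2 bears an isopropyl group and a methoxymethyl group. The forecaster reasoned that the isopropyl group would raise the barrier slightly through its size and its electron donation. The forecaster assumed that the ether oxygen would have only a mild inductive effect on the carbonyl group. That pull should make the carbon somewhat readier to accept the hydride. The forecaster judged that the two influences would largely offset. It concluded that the barrier should lie in the ordinary range for a ketone.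

What should the saddle point look like? The forecaster pictured the hydride only partway across from boron to carbon. H8 should sit roughly midway between the two atoms with a slight bias toward boron. B8-H8 should be well stretched and H8-C2 should still be long. The forecaster concluded that the transition state would be central.

Now the calculation, and with it the climb. What follows is electronic energy at ωB97M-V/def2-TZVP on geometries from B3LYP-D3(BJ)/def2-SVP in the gas phase wherever nothing else is named, with each barrier counted from the complex of the two partners. The calculation gives a barrier in electronic energy above the complex of the two partners at ωB97M-V/def2-TZVP//B3LYP-D3(BJ)/def2-SVP in the gas phase that comes to 15.3 kcal/mol. The blind forecast of 22.0 kcal/mol for the barrier in electronic energy above the complex of the two partners at ωB97M-V/def2-TZVP//B3LYP-D3(BJ)/def2-SVP in the gas phase came out 6.7 kcal/mol too high. The step as a whole comes out at a -13.4 kcal/mol reaction energy in electronic energy between the minima at the two ends of the path at ωB97M-V/def2-TZVP//B3LYP-D3(BJ)/def2-SVP in the gas phase.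

What does it cost to bring the two partners into the shape of the saddle point? The electronic distortion energy of partner B at B3LYP-D3(BJ)/def2-SVP in the gas phase, 15.1 kcal/mol, is smaller than that of partner A, 20.3 kcal/mol. Set against that cost stands an electronic interaction energy of -36.5 kcal/mol between the two distorted partners at the transition state at B3LYP-D3(BJ)/def2-SVP in the gas phase.

Does either direction of electron flow have the narrower orbital gap? The gap from the HOMO of partner A to the LUMO of partner B at B3LYP-D3(BJ)/def2-SVP, 6.9 eV, and the gap from the HOMO of partner B to the LUMO of partner A at B3LYP-D3(BJ)/def2-SVP, 6.9 eV, are about the same. And which way does charge move? The charges are IAO charges and the bond orders are of Wiberg's kind, in the IAO basis, at B3LYP-D3(BJ)/def2-SVP. Partner A has given up 0.24 e of charge at the transition state, and partner B has taken up 0.24 e of charge at the transition state.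

Now the bonds around H8. For the bond to boron, the optimised structures have B8-H8 measuring 1.23 Å at the reactant end of the path and B8-H8 measuring 1.36 Å at the transition state. The forecast of 1.35 Å for B8-H8 came out 0.01 Å too short, which counts as a hit. The carbon side shows H8-C2 measuring 1.11 Å at the product end of the path and H8-C2 measuring 1.40 Å at the transition state. The forecast of 1.45 Å for H8-C2 came out 0.05 Å too long, which counts as a hit. The other hydrogen, H4, stands at the saddle point with H4-N4 measuring 1.16 Å and H4-O5 measuring 1.34 Å.

How far has each bond come at the saddle point? On the H8 side, B8-H8 has covered 45% of the way to its product bond order, and H8-C2 has covered 43% of the way to its product bond order. On the H4 side, H4-N4 has covered 30% of the way to its product bond order, and H4-O5 has covered 30% of the way to its product bond order. Across the whole set, the four forming and breaking bonds have made 37% of their change in bond order on average. The step shows a synchronicity of 0.88 at the transition state.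

What kind of path leads through this point? The path has a single stage, and the saddle point carries a single imaginary frequency of 815i cm-1.

Where on that path does the saddle point stand? The blind forecast that the transition state would be central does not hold: the saddle point is early.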